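Let us start today with a ring that the drawn reactant hides from you. Trace it with a finger through the labelled structure `C1[N:3]([CH2:2][CH3:8])[CH2:4]1`: H4 sits on C4, C4 is bonded to N3, N3 carries the ethyl group through C2, C2 is bonded to C8, and C8 holds H8. Close the gap between H8 and H4 and you have a ring of six atoms. Every bond that changes in this reaction lies on that ring.

What comes out at the other end? Three molecules: `[CH2:8]=[CH2:2]`, `[H][H]` and `[CH:4]1=[N:3]C1`. Now read the bond changes off the two sides of the arrow. H8-H4 forms, and that is the only new bond. C8-H8 breaks, C2-N3 breaks, C4-H4 breaks. C8-C2 rises to a double bond in the alkene, and N3-C4 rises to a double bond inside the small ring, which keeps its three atoms throughout.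

So you have three bonds to lose and one to make, all around one loop. That leaves questions which the drawing alone leaves open. How does the path run? Where on it does the transition state lie? Do the two bonds from carbon to hydrogen go their own ways or move as a pair? And how high is the climb?

Two conventions, then we walk. On energies, unless something else is named, an energy here is an electronic energy at B3LYP-D3(BJ)/def2-SVP in the gas phase, and a barrier is counted from the minimum at the reactant end of the path. On the bonds, the bond orders are of Wiberg's kind, in the IAO basis and the charges are IAO charges.

As for the overall shape, the path runs in one stage. Now stop on the reactant side and look at four things: the distance between the two hydrogens, the two bonds that still hold them, and the link from the ethyl group to nitrogen. The calculation shows that at 24% of the stretch of the path in which the bonds change the electronic energy at B3LYP-D3(BJ)/def2-SVP in the gas phase is 50.8 kcal/mol above the minimum at the reactant end of the path, with H8-H4 at 1.52 Å (bond order 0.03), C8-H8 at 1.12 Å (0.88), C2-N3 at 2.10 Å (0.79), C4-H4 at 1.11 Å (0.89).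

Where is the top? According to the calculation, the transition state comes at 60% of the stretch of the path in which the bonds change. How do the three breaking bonds stand there? The bond orders say that at the transition state, C8-H8, C2-N3 and C4-H4 are about equally far along.

And the two hydrogens, each leaving its own carbon? Here the calculation is clear: along the path C8-H8 and C4-H4 change together.

How high is the top, then? The path itself gives an 87.7 kcal/mol barrier in electronic energy above the minimum at the reactant end of the path at B3LYP-D3(BJ)/def2-SVP in the gas phase. A single-point energy on the same geometries gives a 93.2 kcal/mol barrier in electronic energy above the minimum at the reactant end of the path at ωB97M-V/def2-TZVP//B3LYP-D3(BJ)/def2-SVP in the gas phase.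

Now walk on to the product side and look at the same four contacts again. Ask yourself whether the two hydrogens already form a molecule of their own, and what still ties the alkene carbons to nitrogen and to H8. You can compare each entry with the stop on the reactant side for yourself. The calculation shows that at 98% of the stretch of the path in which the bonds change the electronic energy at B3LYP-D3(BJ)/def2-SVP in the gas phase is 76.4 kcal/mol above the minimum at the reactant end of the path, with H8-H4 at 0.77 Å (bond order 0.92), C8-H8 at 2.03 Å (0.05), C2-N3 at 2.39 Å (0.08), C4-H4 at 2.18 Å (0.03).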